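`COC/[CH:8]=[CH:9]/[CH2:4][O:5][C:6]#[N:7]>>COC[C@H:8]([CH:9]=[CH2:4])[N:7]=[C:6]=[O:5]` is the reaction as drawn. Of the bond from the allylic methylene carbon to the cyanate oxygen and the new bond from the cyanate nitrogen to the alkene carbon beside the methoxymethyl group, which has come furthest at the transition state?

The starting material `COC/[CH:8]=[CH:9]/[CH2:4][O:5][C:6]#[N:7]` is an allyl cyanate with a methoxymethyl group on the alkene; the product `COC[C@H:8]([CH:9]=[CH2:4])[N:7]=[C:6]=[O:5]` is an allyl isocyanate with a terminal vinyl group. N7-C8 forms, O5-C4 breaks, and the reacting atoms form a ring of six atoms at the transition state.

In the order reactant end of the path, transition state, product end, the bonds that change have these Wiberg orders (IAO basis, at B3LYP-D3(BJ)/def2-SVP): N7-C8 0.00, 0.16, 0.96; O5-C4 0.84, 0.33, 0.00; C6-O5 1.19, 1.52, 1.88; C4-C9 1.05, 1.43, 1.98; N7-C6 2.74, 2.39, 1.99; C9-C8 1.89, 1.52, 1.00. For the link from the methylene carbon C4 to the cyanate oxygen O5 and the link from the nitrogen N7 to the alkene carbon C8, among the bonds that form or break the one furthest along at the transition state is O5-C4, which breaks, at 61% of its change in bond order; the one least far along is N7-C8, which forms, at 17%. The synchronicity at the transition state is 0.44: it is counted only over the bonds that form or break (N7-C8 and O5-C4), not over those that only change their order, and 1 would mean that all of them have gone through the same share of their change in bond order.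

The IAO charges on the labelled atoms, at B3LYP-D3(BJ)/def2-SVP, in e, again at the reactant end of the path, the transition state and the product end: N7 -0.32, -0.43, -0.32; C6 0.30, 0.36, 0.50; O5 -0.29, -0.39, -0.36; C4 -0.04, -0.10, -0.28; C9 -0.17, -0.18, -0.14; C8 -0.11, 0.00, 0.00. N7 is the terminal nitrogen of the cyanate group, bonded only to the carbon C6 in the starting material, and of the three places it is at the transition state that N7 is most negative: by 0.11 e against the reactant end of the path, by 0.11 e against the product end. C8 is the alkene carbon that bears the methoxymethyl group and becomes the stereocentre of the isocyanate, and on the way to the transition state C8 has become more positive by 0.11 e: the largest such shift among the labelled atoms.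

The Wiberg orders of an atom's own changing bonds, summed at the reactant end of the path, then at the transition state, then at the product end: N7 (N7-C8 and N7-C6): 2.74, 2.55, 2.95, with its lowest value at the transition state; C8 (N7-C8 and C9-C8): 1.89, 1.68, 1.96, with its lowest value at the transition state. Where a labelled atom with two or more changing bonds is more negative at the transition state than at either end of the path, the sum of these bonds' orders is lowest at the transition state, by 0.10 or more against both ends, in 95 of every 100 such atoms in the steps computed for this set as this one was, neither lowest nor highest by that much in 5, and highest in 0; N7 belongs to the 95 with the lowest sum at the transition state.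

For this move of the cyanate group from its oxygen end at C4 to its nitrogen end at C8, the calculation gives a barrier in electronic energy above the reactant at its lowest located minimum at ωB97M-V/def2-TZVP//B3LYP-D3(BJ)/def2-SVP in the gas phase that comes to 18.9 kcal/mol.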